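`C/[CH:5]=[CH:3]/[CH:8]=[CH:7]/Cl.FC(F)[CH:1]=[O:6]`

Both reactions start from the same diene, `C/[CH:5]=[CH:3]/[CH:8]=[CH:7]/Cl`, which carries a methyl group on C5 and a chlorine on C7, the two ends of its four-carbon chain. The partner is an aldehyde, and the one change sits on its carbonyl carbon C1, an atom that takes on a new bond in the reaction: a difluoromethyl group in `O=CC(F)F`, a cyclobutyl group in `O=CC1CCC1`. For the difluoromethyl member the reaction as drawn is `C/[CH:5]=[CH:3]/[CH:8]=[CH:7]/Cl.FC(F)[CH:1]=[O:6]>>C[C@H:5]1[CH:3]=[CH:8][C@@H:7](Cl)[O:6][C@H:1]1C(F)F`. C5-C1 forms and C7-O6 forms, and the product `C[C@H:5]1[CH:3]=[CH:8][C@@H:7](Cl)[O:6][C@H:1]1C(F)F` is a ring of six atoms, one of them oxygen. Within that ring C3-C8 rises to a double bond, while C5-C3 and C8-C7 drop to single bonds and C1-O6 drops to a single bond. The cyclobutyl member is drawn the same way and gives `C[C@@H]1C=C[C@H](Cl)O[C@@H]1C1CCC1`.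

A forecaster given only these structures would start from the carbonyl. The forecaster reasoned that the aldehyde would be the electrophilic partner, with a barrier that should fall as the carbonyl became more electron-poor. The forecaster expected the difluoromethyl group to pull density off C1 through induction and to make C1 a much better acceptor for C5. The forecaster expected the cyclobutyl group to act as a plain alkyl group and to donate weakly. The forecaster concluded that the difluoromethyl member would have the lower barrier, and it guessed a figure for the gap.

Unless something else is named, barriers are counted from the separated molecules and given in electronic energy, in the gas phase, at ωB97M-V/def2-TZVP//B3LYP-D3(BJ)/def2-SVP. The blind forecast that the difluoromethyl member would have the lower barrier holds: the barrier in electronic energy above the separated molecules at ωB97M-V/def2-TZVP//B3LYP-D3(BJ)/def2-SVP in the gas phase for the cyclobutyl member, 24.5 kcal/mol, is higher than that for the difluoromethyl member, 19.5 kcal/mol. Now the size of the gap. The blind forecast of 5.0 kcal/mol for the gap by which the difluoromethyl member would lie below the other, both barriers taken in electronic energy above the separated molecules at ωB97M-V/def2-TZVP//B3LYP-D3(BJ)/def2-SVP in the gas phase, came out exactly right, which counts as a hit. Read from one member to the other, the barrier in electronic energy above the separated molecules at ωB97M-V/def2-TZVP//B3LYP-D3(BJ)/def2-SVP in the gas phase of the cyclobutyl member lies 5.0 kcal/mol above that of the difluoromethyl member.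

By bond order is meant the Wiberg bond order in the IAO basis, by charge the IAO charge, at B3LYP-D3(BJ)/def2-SVP. With these terms fixed, the transition states can be taken bond by bond. The next thing to ask about is C5-C1, the new bond at the atom that bears the group. The two members are about the same in the C5-C1 distance, the charge on C5, the charge on C7 and the charge on O6, all at the transition state. Turning to C1 itself, the charge on C1 at the transition state of the cyclobutyl member, 0.16 e, is more positive than that at the transition state of the difluoromethyl member, 0.12 e. The other new bond closes the ring at the oxygen. For this bond, C7-O6 at the transition state of the cyclobutyl member, 2.02 Å, is shorter than that bond at the transition state of the difluoromethyl member, 2.11 Å.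

The balance between the two new bonds comes next, one member at a time. Taking each in turn, at the transition state of the difluoromethyl member, C7-O6 is less advanced than C5-C1, and at the transition state of the cyclobutyl member, C5-C1 is further along than C7-O6. As for position along the path, the transition state of the difluoromethyl member is early, while the transition state of the cyclobutyl member is central.

Where the step ends is the remaining point for the pair, and here the reaction energy in electronic energy between the separate, relaxed molecules of the two sides at ωB97M-V/def2-TZVP//B3LYP-D3(BJ)/def2-SVP in the gas phase for the cyclobutyl member, -25.4 kcal/mol, is higher than that for the difluoromethyl member, -32.3 kcal/mol. For a second pair of barriers, the barrier in electronic energy above the separated molecules at B3LYP-D3(BJ)/def2-SVP in the gas phase for the cyclobutyl member, 19.9 kcal/mol, is higher than that for the difluoromethyl member, 13.2 kcal/mol.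

Does the C7-O6 distance at the transition state go along with the barrier here?

In this pair the lower barrier in electronic energy above the separated molecules at ωB97M-V/def2-TZVP//B3LYP-D3(BJ)/def2-SVP in the gas phase goes with the longer C7-O6 distance at the transition state.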